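`COCO[C:2](=[O:4])[N:8](C)[SiH3:1]`

The nitrogen N8 of the reactant carries three groups: a methyl group, a silyl group whose silicon Si1 bears three hydrogens, and the carbonyl carbon C2. That carbon holds the doubly bonded oxygen O4 and a second, singly bonded oxygen, through which a methoxymethyl group is attached, so the reactant is a carbamate with silicon on its nitrogen. The atoms N8, C2 and O4 form a chain of three, with Si1 bonded to the N8 end, and O4 stands two bonds away from N8. The step as drawn is `COCO[C:2](=[O:4])[N:8](C)[SiH3:1]>>COCO/[C:2]([O:4][SiH3:1])=[N:8]\C`. The silyl group changes place within the one molecule: it leaves N8 and ends on O4, with no other partner involved. Both sides hold the same atoms, so the step is an isomerisation. Reading the two sides against each other, the methyl group stays on N8, the methoxymethyl group stays on its oxygen, and C2 keeps all three of its neighbours: N8, O4 and the singly bonded oxygen. What changes is the pattern of bonds along the chain. On the left, C2 has its double bond to O4 and a single bond to N8; on the right, C2 has its double bond to N8 and a single bond to O4. N8 has three bonded neighbours on the left and two on the right, while O4 has one on the left and two on the right. Neither side carries a formal charge. How high does the saddle point between these two structures stand? Each number in a solvent rests on single points at the gas-phase geometries, in electronic energy at B3LYP-D3(BJ)/def2-SVP, and is set against the gas phase; the barrier is counted from the minimum at the reactant end of the path; up to 0.5 kcal/mol counts as about the same. For this shift of the silyl group, the calculation gives a barrier of 19.6 kcal/mol in the gas phase. The conductor-like model raises the barrier by 0.3 kcal/mol in acetonitrile and raises it by 0.1 kcal/mol in toluene: both count as about the same as in the gas phase. SMD lowers the barrier by 0.3 kcal/mol in acetonitrile and leaves it unchanged to the tenth of a kcal/mol in toluene: both count as about the same as in the gas phase. The two continuum models part most for acetonitrile: SMD gives a barrier 0.6 kcal/mol lower than the conductor-like model. Charges are IAO charges. The labelled atoms are the silicon Si1, the carbonyl carbon C2, its oxygen O4 and the nitrogen N8: Si1-O4 forms, Si1-N8 breaks, N8-C2 rises to a double bond and C2-O4 drops to a single bond. The labelled atoms bear about as much charge, whatever its sign, at the transition state as at the reactant end of the path. Take 100 steps computed alike whose labelled atoms bear about as much charge, signs aside, at the transition state: acetonitrile in the conductor-like model lowers the barrier in 48 of them, leaves it about the same in 35 and raises it in 17; this step is among the 35 with about the same barrier; in SMD acetonitrile leaves this step's barrier about the same.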